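Start with the one thing to hand, the drawing: `CO[C:4](=O)[C@@:5]1(C)[CH:3]=[CH:8][CH:1]=[C:7]1OC(C)C>>CO[C:4](=O)[C@@H:3]1[C:5](C)=[C:7](OC(C)C)[CH:1]=[CH:8]1`. The forecaster thought straight away of the ester group walking around the ring.

What can be read off with certainty? C4, the ester carbon, sits on C5, a ring carbon that also carries a methyl group. The five-membered ring runs from C5 through C3, C8 and C1 to C7, and C7 bears the isopropoxy group. On the right of the arrow, C4 sits on C3. So C4-C3 forms and C4-C5 breaks. C5-C7 rises to a double bond and C8-C1 rises to a double bond, while C3-C8 drops to a single bond and C1-C7 drops to a single bond. As drawn, from left to right, this step is a [1,5]-sigmatropic shift of an acyl group around a cyclopentadiene ring.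

What has to be judged from this alone? The height of the barrier, the lengths of C4-C3 and C4-C5 at the transition state, and the place of the saddle point along the path.

The forecaster expected the ester group to migrate more readily than an alkyl group because the carbonyl carbon could accept electron density from the ring at a bridging geometry. It reasoned that the isopropoxy group should lower the barrier somewhat. It concluded that the barrier should lie above that of a hydrogen shift and below that of a methyl shift. The forecaster pictured C4 straddling C5 and C3 roughly midway and expected C4-C5 to be a little shorter than C4-C3. It expected the alkene carrying the methyl and isopropoxy groups to make the product more stable than the reactant. It reasoned that this should pull the transition state toward the reactant side. It judged that near-symmetric bridging should still leave the transition state central.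

Each of these claims needs its own answer. Is there one saddle point between the two ends? The optimised structure has a single imaginary frequency of 607i cm-1, and the path has a single stage.

Heights need a stated convention: what follows is electronic energy at ωB97M-V/def2-TZVP on geometries from B3LYP-D3(BJ)/def2-SVP in the gas phase wherever nothing else is named, with each barrier counted from the reactant at its lowest located minimum. How high is the top of the path? The calculation gives a barrier in electronic energy above the reactant at its lowest located minimum at ωB97M-V/def2-TZVP//B3LYP-D3(BJ)/def2-SVP in the gas phase that comes to 32.4 kcal/mol. The blind forecast of 27.0 kcal/mol for the barrier in electronic energy above the reactant at its lowest located minimum at ωB97M-V/def2-TZVP//B3LYP-D3(BJ)/def2-SVP in the gas phase was 5.4 kcal/mol too low. And how do the two ends of the step compare? Computed for them is a -0.2 kcal/mol reaction energy in electronic energy between the separate, relaxed molecules of the two sides at ωB97M-V/def2-TZVP//B3LYP-D3(BJ)/def2-SVP in the gas phase.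

What has to be known next is the geometry at the top. What happens to the bond that breaks? The calculation starts it at a C4-C5 distance of 1.53 Å at the reactant end of the path and carries it to a C4-C5 distance of 1.82 Å at the transition state. The forecast of 2.10 Å for C4-C5 was 0.28 Å too long. The bond that forms is read from the other side: the optimised geometry has a C4-C3 distance of 1.80 Å, and beside it stands a C4-C3 distance of 1.52 Å at the product end of the path. The blind forecast of 2.25 Å for C4-C3 at the transition state was 0.45 Å too long. Side by side, C4-C3 at the transition state, 1.80 Å, and C4-C5, 1.82 Å, are about the same.

A distance alone leaves open how much of a bond is there. That question takes a further measure: the charges are IAO charges and the bond orders are of Wiberg's kind, in the IAO basis, at B3LYP-D3(BJ)/def2-SVP. At the transition state the calculation has C4-C3 with a bond order of 0.50 at the transition state and C4-C5 with a bond order of 0.48. What of the ring? The same structure carries C5-C7 with a bond order of 1.23 and C8-C1 with a bond order of 1.45. Beside them stand C3-C8 with a bond order of 1.31 and C1-C7 with a bond order of 1.37.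

How is the stretching in the imaginary mode shared out? Of the stretching of the two forming and breaking bonds in the imaginary mode, C4-C3 makes up 52%, and of the stretching of the two forming and breaking bonds in the imaginary mode, C4-C5 makes up 48%.

How far along its own change does each of the two bonds stand? C4-C3 stands at 52% of its change in bond order at the transition state, and C4-C5 stands at 48% of its change in bond order. C4-C3 and C4-C5 are about equally far along at the transition state. One question remains, the place of the saddle point along the path. Here on average the two forming and breaking bonds stand at 50% of their change in bond order at the transition state. The blind forecast that the transition state would be central holds: the saddle point is central.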